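`CC(C)(C)O[C@@:2]1(C)[CH2:9][CH:3]=[N:6]1>>CC(C)(C)O/[C:2](C)=[N:6]/[CH:3]=[CH2:9]`

`CC(=O)O[C@:2]1(C)[CH2:9][CH:3]=[N:6]1>>CC(=O)O/[C:2](C)=[N:6]/[CH:3]=[CH2:9]`

As drawn, from left to right, either reaction is a four-electron ring opening of a 1-azetine.

The two structures differ in a single group: the tert-butoxy member carries a tert-butoxy group on C2, and the acetoxy member carries an acetoxy group on that atom. Each reactant is a four-membered ring of C2, C9, C3 and N6, with a double bond between C3 and N6. C2 is a saturated ring carbon bonded to C9 and N6, and it also bears a methyl group and the oxygen of the varied group. C9 is the ring methylene, and C3 carries one hydrogen. The same changes are drawn in both reactions: C9-C2 breaks, and no new bond forms between separate atoms. C9-C3 rises to a double bond, N6-C2 rises to a double bond, and C3-N6 drops to a single bond. The varied group is thus attached through its oxygen directly to a reacting atom, one that loses a bond to C9. Each product is an open chain in which a vinyl group, made up of C3 and C9, stands on N6. The other neighbour of N6 is C2, which still holds the methyl group and the varied group.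

Both members' barriers are counted from the reactant at its lowest located minimum; the level and the medium stay the same throughout: B3LYP-D3(BJ)/def2-SVP, in the gas phase; which barrier is the lower is said only for gaps over 1.0 kcal/mol; each structure is optimised at B3LYP-D3(BJ)/def2-SVP, and the harmonic frequencies are computed on it at the same level; the free energies are for 298.15 K, each molecule taken as an ideal gas at 1 atm.

In electronic energy one finds a barrier of 20.3 kcal/mol for the tert-butoxy member and of 28.8 kcal/mol for the acetoxy member: the two lie 8.5 kcal/mol apart, and the tert-butoxy member has the lower barrier.

In free energy the calculation gives 19.1 kcal/mol for the tert-butoxy member and 27.4 kcal/mol for the acetoxy member: the two lie 8.3 kcal/mol apart, and the tert-butoxy member has the lower barrier.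

The tert-butoxy member's barrier moves by -1.2 kcal/mol from electronic energy to free energy, the acetoxy member's by -1.4 kcal/mol; the gap between the two, counted as the acetoxy member's barrier less the tert-butoxy member's, changes from +8.5 kcal/mol to +8.3 kcal/mol, by 0.2 kcal/mol.

With 399 pairs of 336 reactions of this class counted, a gap moves by 0.3 kcal/mol in the median where a barrier moves by 1.6 kcal/mol (sizes alone), and by 0.7 kcal/mol or less in eight pairs of ten; of the 266 pairs whose gap is called in electronic energy, the order is kept in free energy by 251, turned round by none and too close to call for 15; this pair is one of those counted.

With a further pair of the class in view, the gap in free energy is estimated as the gap in electronic energy, plus or minus 0.7 kcal/mol in eight cases of ten; a barrier by itself moves by 1.6 kcal/mol in the median, at least twice as far as a gap (0.3 kcal/mol); how true the harmonic treatment is lies outside these numbers.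

Worked on this pair: a move of 0.2 kcal/mol, within the 0.7 kcal/mol that eight of ten keep; the order of the two holds, with the tert-butoxy member the lower in electronic energy as in free energy.

How often such an estimate holds was counted on some computed cases of the class; for further cases it may hold less often.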